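`[CH2:4](CC)[N:1]([C:7]([c:3]1[cH:2]c(c(cc1O)O)C(C)C)=[O:6])[CH2:5]c1ccc(C(NO)=O)cc1`

Both sides of this step hold the same groups on N1, a propyl chain through C4 and a benzyl group through C5, and the same ring on C7, with its hydroxyl groups and its isopropyl group. Your question was how much energy the turn takes. Here is the molecule: `[CH2:4](CC)[N:1]([C:7]([c:3]1[cH:2]c(c(cc1O)O)C(C)C)=[O:6])[CH2:5]c1ccc(C(NO)=O)cc1`. The moving part is C7-N1. No bond forms or breaks: this is a turn about the carbon-nitrogen bond in a tertiary amide. The side of O6 is held by C4 in the form it leaves and by C5 in the form it reaches. The energies and geometries were produced by a neural network potential, OrbMol v2.

The forecaster saw a partial double bond between C7 and N1 and reasoned that turning it would break the overlap of the nitrogen lone pair with the carbonyl. The forecaster pictured N1 clearly pyramidal at the saddle point, its lone pair no longer feeding C7, and the axis stretched to match. The aryl group on C7 was taken to cut the barrier against a simple dialkyl acetamide, with the ring competing for the carbonyl and crowding the planar amide. The ortho hydroxyl then pushed the estimate upward in the forecaster's mind, its hydrogen bond to O6 helping the planar start more than the saddle point, though the ring's freedom to come into line with the carbonyl at the saddle was expected to give part of this back. The electron-rich ring was judged to weaken the carbonyl's demand on nitrogen a little. Propyl and benzyl looked alike in size, so the forecaster took the end states as about equal in energy and allowed only a small charge for passing either group by the ortho side of the ring. All of this added up, in that reasoning, to a barrier somewhat above that of a plain analogue.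

The measure is gas-phase electronic energy, from the starting minimum, unless noted. The computation yields a climb of 13.1 kcal/mol in electronic energy to the saddle point and a free energy barrier of 12.9 kcal/mol at 298 K (Grimme's treatment of low modes). The path was traced from one starting conformer. The guess of 15.0 kcal/mol for the barrier in electronic energy was 1.9 kcal/mol too high. End minus start comes to -0.9 kcal/mol in electronic energy, and the two count as level. In free energy at 298 K, end minus start is -0.7 kcal/mol. The potential was fitted to ωB97M-V with def2-TZVPD.

Now follow the atoms along the path. In the form it leaves C7-N1 is 1.36 Å, at the saddle point 1.42 Å, in the form it reaches 1.36 Å. The forecast of 1.46 Å for the axis at the transition state turned out 0.04 Å too long. The angle sum at N1 reads about 350° in the transition structure, against 359° in the form it leaves and 356° in the form it reaches. The torsion angle O6-C7-N1-C4 reads 69° at the saddle, against about 10° in the form it leaves and about 150° in the form it reaches. At the transition state the torsion angle O6-C7-N1-C5 comes to -75°; it is about -160° in the form it leaves and about -5° in the form it reaches. At the transition state both groups on N1 lean toward O6, one on each face of the carbonyl plane. The group joined through C7-C3 turns as well. The departure from flat about C7-C3 reads about 0° at the saddle, against about 35° in the form it leaves and about 35° in the form it reaches. In the form it leaves C7-C3 is 1.49 Å, at the transition state 1.46 Å, in the form it reaches 1.48 Å. Just one of the two paths over the top was calculated.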